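You start where the forecaster started. What could it see? The structures on both sides, the bonds that change, the level, the medium and the question asked. What could it not see? Any number from the calculation.

Take the reaction as drawn: `C[N+:9](C)([C@@H:1](c1ccc(Br)cc1)[CH:6]=[CH2:4])[O-:8]>>C[N:9](C)[O:8][CH2:4]/[CH:6]=[CH:1]\c1ccc(Br)cc1`. As drawn, from left to right, this step is a [2,3]-Meisenheimer rearrangement of an allylic amine oxide.

Read the left side with care. N9 carries a formal positive charge, two methyl groups, O8 with its formal negative charge, and C1. C1 bears the bromophenyl ring and is joined to C6, and C6 is double-bonded to C4. On the way to the right side, C4-O8 forms, C1-N9 breaks, C6-C1 rises to a double bond and C4-C6 drops to a single bond.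

What would you reason from that? The forecaster reasoned that the ring on C1 should take up partial radical or cationic character once C1-N9 stretched. It expected that help to ease the barrier, and it thought the nitrogen-oxygen bond weak and the oxygen a good nucleophile toward C4. The forecaster guessed a barrier toward the lower end of its range. The forecaster reasoned that the benzylic carbon should stabilise the fragmenting end. It expected C1-N9 to stretch at the transition state, while C4-O8 would still be long. It guessed much the same length for these two bonds, and it concluded that the transition state should be early.

Now you can open the calculation. How high is the climb? For the energies, the level is ωB97M-V/def2-TZVP//B3LYP-D3(BJ)/def2-SVP in the gas phase and the energies are given in electronic energy, unless something else is named; a barrier is counted from the reactant at its lowest located minimum. The calculation gives a 22.7 kcal/mol barrier in electronic energy above the reactant at its lowest located minimum at ωB97M-V/def2-TZVP//B3LYP-D3(BJ)/def2-SVP in the gas phase. The blind forecast of 21.0 kcal/mol for the barrier in electronic energy above the reactant at its lowest located minimum at ωB97M-V/def2-TZVP//B3LYP-D3(BJ)/def2-SVP in the gas phase was 1.7 kcal/mol too low, which counts as a hit.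

And the step as a whole? Across it you have a reaction energy of -12.7 kcal/mol in electronic energy between the separate, relaxed molecules of the two sides at ωB97M-V/def2-TZVP//B3LYP-D3(BJ)/def2-SVP in the gas phase.

Turn to the top of the climb. The saddle point on this path has a single imaginary frequency of 57i cm-1. Which bond should you measure to begin with? Take the one that breaks. You begin with C1-N9 at 1.55 Å at the reactant end of the path, and then comes C1-N9 at 2.11 Å at the transition state. The forecast of 2.10 Å for C1-N9 was 0.01 Å too short, which counts as a hit.

What about the bond that forms? The computed structure has C4-O8 at 2.56 Å. The forecast of 2.15 Å for C4-O8 was 0.41 Å too short. The finished bond stands at C4-O8 at 1.42 Å at the product end of the path.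

Lengths are one measure, and electrons give you another. By bond order is meant the Wiberg bond order in the IAO basis, by charge the IAO charge, at B3LYP-D3(BJ)/def2-SVP. Look at the oxygen, which starts with -0.71 e on O8 at the reactant end of the path and then carries -0.49 e on O8 at the transition state. Its neighbour shows 0.28 e on N9 at the reactant end of the path and 0.22 e on N9 at the transition state.

How far have the bonds come? The saddle point has C4-O8 with a bond order of 0.13 and C1-N9 with a bond order of 0.40. In the carbon chain you read C6-C1 with a bond order of 1.20 and C4-C6 with a bond order of 1.77. C4-O8 has covered 12% of the way to its product bond order, and C1-N9 has covered 54% of the way to its product bond order. At the transition state, C4-O8 is less advanced than C1-N9. The two forming and breaking bonds have made 33% of their change in bond order on average at the transition state. The calculation also reports a synchronicity of 0.36 at the transition state. What of the motion across the top? Of the stretching of the two forming and breaking bonds in the imaginary mode, C1-N9 makes up 55%.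

So where on the path does the saddle point stand? The blind forecast that the transition state would be early holds: the saddle point is early.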